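Groups first. In `C[n:6]1[n:4][c:3](-c2cccc(Cl)c2)[o:7][c:5]1=O`, N6 carries a methyl group, C3 carries an aryl ring with chlorine meta to the point of attachment, and C5 carries an exocyclic carbonyl oxygen. The whole step as drawn: `C[n:6]1[n:4][c:3](-c2cccc(Cl)c2)[o:7][c:5]1=O>>C[N-:6][N+:4]#[C:3]c1cccc(Cl)c1.O=[C:5]=[O:7]`. As drawn, from left to right, this step is a loss of carbon dioxide from a 1,3,4-oxadiazol-2(3H)-one to a nitrile imine.

The reactant is a single five-membered heterocycle with two adjacent nitrogens, two carbons and one ring oxygen, and it bears no formal charge as drawn. Going round it, N6 is bonded to N4, N4 to C3, C3 to O7, O7 to C5, and C5 back to N6. All five ring atoms carry labels in the reaction. The methyl group, the aryl ring and the carbonyl oxygen carry none, and each keeps its attachment: methyl on N6, aryl on C3, oxygen on C5.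

Two ring bonds break, C3-O7 and N6-C5. They lie on either side of the C5-O7 link, so the ring is cut in two places and two separate molecules result. One holds C5, O7 and the carbonyl oxygen. C5-O7 rises to a double bond there, which leaves C5 with two double bonds to oxygen: carbon dioxide. The other is an open chain running from the methyl group through N6 and N4 to C3 and the aryl ring. C3-N4, a double bond in the ring as drawn, is a triple bond in this product. N4 now bears a formal positive charge, and N6 bears a formal negative charge beside its methyl group. N4-N6 is drawn as a single bond on both sides of the arrow.

Both barriers count from the reactant at its lowest located minimum, at B3LYP-D3(BJ)/def2-SVP in the gas phase, with geometries and harmonic frequencies of that level; in this class one molecule passes through the saddle point. Vibrations keep half a quantum each even at absolute zero: the zero-point energy; its change on the way to the saddle point goes into the barrier. 55.4 kcal/mol in electronic energy, 52.2 kcal/mol with zero-point energy: a correction of -3.2 kcal/mol. 83 reactions counted for the class: a median correction of -3.3 kcal/mol, four in five between -3.6 kcal/mol and -3.0 kcal/mol. Taking 3.3 kcal/mol off the electronic barrier of each of these reactions gave the one with zero-point energy to within 0.3 kcal/mol in at least four cases in five: the margin to keep. For this reaction the median correction gives 52.1 kcal/mol, the computed barrier 52.2 kcal/mol: a gap of 0.1 kcal/mol, inside the margin.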